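Start with the drawing, `COC(=O)[N:2]=[N+:8]=[N-:5].C[C:6](C=O)=[CH2:4]>>COC(=O)[N:2]1[N:8]=[N:5][CH2:4][C@:6]1(C)C=O`, and with what sits around the reacting atoms. N2 of the azide carries the ester group, and N5 is the bare far end of the three-nitrogen chain. On the alkene, C6 carries a methyl group and the aldehyde carbonyl, while C4 is a plain methylene end. Two bonds form, N2-C6 and N5-C4, so a five-membered ring closes, with the methyl group and the carbonyl group both on C6. C6-C4 drops to a single bond, and so does N2-N8. As drawn, from left to right, this step is a 1,3-dipolar cycloaddition of an azide to an alkene.

At the saddle point the reacting atoms form a ring of five atoms, and the carbonyl group on C6 is s-cis, its oxygen on the same side of its bond to C6 as the double bond C6-C4. The saddle point and the minima on both sides were optimised at B3LYP-D3(BJ)/def2-SVP in the gas phase, and each other level taken up here is a single point on those structures. A chemist planning around this step has some plain questions. How far does the barrier differ from level to level? What does the dispersion term do to it? And how high is the barrier at each level?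

The setting, unless another is named: electronic energy, B3LYP-D3(BJ)/def2-SVP, the gas phase, with a barrier measured from the separated molecules. Swapping the basis set alone comes first: from B3LYP-D3(BJ)/def2-SVP to B3LYP-D3(BJ)/6-31G(d)//B3LYP-D3(BJ)/def2-SVP the barrier, counted from the separated molecules, falls by 1.3 kcal/mol; both barriers are in electronic energy in the gas phase. With the dispersion term left off as well, from B3LYP-D3(BJ)/def2-SVP to B3LYP/6-31G(d)//B3LYP-D3(BJ)/def2-SVP the barrier, counted from the separated molecules, rises by 6.0 kcal/mol; both barriers are in electronic energy in the gas phase. The dispersion term gets its own account on the geometry's level. At B3LYP-D3(BJ)/def2-SVP, in electronic energy, the D3(BJ) dispersion term lowers the barrier, counted from the separated molecules, by 7.3 kcal/mol. Two other levels remain. For the first of them, from B3LYP-D3(BJ)/def2-SVP to M06-2X/6-311+G(d,p)//B3LYP-D3(BJ)/def2-SVP the barrier, counted from the separated molecules, rises by 6.7 kcal/mol; both barriers are in electronic energy in the gas phase. For the second, from B3LYP-D3(BJ)/def2-SVP to ωB97X-D/6-311+G(d,p)//B3LYP-D3(BJ)/def2-SVP the barrier, counted from the separated molecules, rises by 6.4 kcal/mol; both barriers are in electronic energy in the gas phase.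

Now the heights themselves, in the same order, beginning at the geometry's own level. There the step carries a 14.7 kcal/mol barrier above the separated molecules, in electronic energy at B3LYP-D3(BJ)/def2-SVP in the gas phase. The swapped basis set brings a 13.4 kcal/mol barrier above the separated molecules, in electronic energy at B3LYP-D3(BJ)/6-31G(d)//B3LYP-D3(BJ)/def2-SVP in the gas phase. Next in line stands a 20.7 kcal/mol barrier above the separated molecules, in electronic energy at B3LYP/6-31G(d)//B3LYP-D3(BJ)/def2-SVP in the gas phase. After that the step shows a 22.0 kcal/mol barrier above the separated molecules, in electronic energy at B3LYP/def2-SVP//B3LYP-D3(BJ)/def2-SVP in the gas phase. The remaining two levels bring a 21.4 kcal/mol barrier above the separated molecules, in electronic energy at M06-2X/6-311+G(d,p)//B3LYP-D3(BJ)/def2-SVP in the gas phase, and then a 21.1 kcal/mol barrier above the separated molecules, in electronic energy at ωB97X-D/6-311+G(d,p)//B3LYP-D3(BJ)/def2-SVP in the gas phase.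

What about the two ends of the step, the separate azide and alkene against the finished ring? The geometry's own level gives a reaction energy of -25.1 kcal/mol between the separate, relaxed molecules of the two sides, in electronic energy at B3LYP-D3(BJ)/def2-SVP in the gas phase. In the same order of levels come a reaction energy of -26.5 kcal/mol between the separate, relaxed molecules of the two sides, in electronic energy at B3LYP-D3(BJ)/6-31G(d)//B3LYP-D3(BJ)/def2-SVP in the gas phase, and then a reaction energy of -19.1 kcal/mol between the separate, relaxed molecules of the two sides, in electronic energy at B3LYP/6-31G(d)//B3LYP-D3(BJ)/def2-SVP in the gas phase. The next entry is a reaction energy of -17.6 kcal/mol between the separate, relaxed molecules of the two sides, in electronic energy at B3LYP/def2-SVP//B3LYP-D3(BJ)/def2-SVP in the gas phase. The closing pair consists of a reaction energy of -28.4 kcal/mol between the separate, relaxed molecules of the two sides, in electronic energy at M06-2X/6-311+G(d,p)//B3LYP-D3(BJ)/def2-SVP in the gas phase, and a reaction energy of -27.7 kcal/mol between the separate, relaxed molecules of the two sides, in electronic energy at ωB97X-D/6-311+G(d,p)//B3LYP-D3(BJ)/def2-SVP in the gas phase.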